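On the left of `C/[CH:5]=[C:3](\C)O/[N:1]=[CH:8]/N>>C[C@H:5]1[C@@H:8](N)[N:1]2O[C@@:3]21C`, C3 carries a methyl group and an oxygen, and its double-bond partner C5 carries a methyl group and a hydrogen. That oxygen is also joined to N1, and N1 is double-bonded to C8, which carries an amino group and a hydrogen. Two bonds form, C8-C5 and C3-N1. C3-C5 drops to a single bond. C8-N1 drops to a single bond. No atom leaves, and the oxygen stays joined to both C3 and N1. The drawn product has a four-membered ring of C3, C5, C8 and N1, and the oxygen closes a three-membered ring with C3 and N1.

From these structures one would expect a costly step. The forecaster reasoned that adding one double bond across the other in one step should be orbital-forbidden. It argued that forcing two double-bond centres into tiny rings would add to the cost. The forecaster concluded that the transition state should be late and should look like the product. The forecaster reasoned that the oxygen on C3 would push electron density to C5 and that C8 would stay the electrophilic end of its double bond. C5 should therefore reach toward C8 first, and C3-N1 should close only once that bond was substantially formed. The forecaster pictured a path in two stages, and it expected carbon-carbon bond formation to be followed by carbon-nitrogen ring closure.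

Now to the calculation. From here on, unless something else is named, an energy here is an electronic energy at B3LYP-D3(BJ)/def2-SVP in the gas phase, and a barrier is counted from the minimum at the reactant end of the path. By bond order is meant the Wiberg bond order in the IAO basis. The bonds to watch are C8-C5 and C3-N1. In the calculation, 3% into the stretch of the path in which the bonds change, the electronic energy at B3LYP-D3(BJ)/def2-SVP in the gas phase stands at 66.8 kcal/mol above the minimum at the reactant end of the path; C8-C5 is 2.22 Å long (bond order 0.10), C3-N1 is 1.98 Å long (0.05).

Where does the transition state lie? The transition state lies at 23% of the stretch of the path in which the bonds change. The blind forecast that the transition state would be late does not hold: judged by how far the bond changes have come, the transition state is early. The climb comes out as a 75.5 kcal/mol barrier in electronic energy above the minimum at the reactant end of the path at B3LYP-D3(BJ)/def2-SVP in the gas phase. Beside it stands a 72.0 kcal/mol barrier in electronic energy above the minimum at the reactant end of the path at ωB97M-V/def2-TZVP//B3LYP-D3(BJ)/def2-SVP in the gas phase. On the height of the climb, the blind forecast of 42.0 kcal/mol for the barrier in electronic energy above the minimum at the reactant end of the path at B3LYP-D3(BJ)/def2-SVP in the gas phase lies 33.5 kcal/mol under the calculated value.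

Next come the midpoints of the two forming bonds. C8-C5 is half changed at 30% of the stretch of the path in which the bonds change, and C3-N1 is half changed at 34% of that stretch. As to sequence, the blind forecast that C8-C5 would change before C3-N1 along the path stays open: the calculation does not settle it. The forecast that the path would run in two stages does not hold: along the path the bonds change in one stage.

Now look again at C8-C5 and C3-N1. 72% into the stretch of the path in which the bonds change, the electronic energy at B3LYP-D3(BJ)/def2-SVP in the gas phase stands at 50.5 kcal/mol above the minimum at the reactant end of the path; C8-C5 is 1.87 Å long (bond order 0.80), C3-N1 is 1.64 Å long (0.80). At 72% of that stretch the path is not yet at its end: the energy there lies 27.7 kcal/mol above the minimum at the product end of the path. The whole step has a reaction energy in electronic energy between the minima at the two ends of the path at B3LYP-D3(BJ)/def2-SVP in the gas phase that comes to 22.8 kcal/mol. For steps of this kind the more reliable ωB97M-V/def2-TZVP puts the reaction energy about 7 kcal/mol lower than B3LYP-D3(BJ)/def2-SVP does, which would make it about +16 kcal/mol for this step.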